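In the nitrone `CC(C)(C)[N+:1](=[CH2:6])[O-:8]`, a tert-butyl group sits on N1, which bears the formal positive charge. N1 is double-bonded to C6, a methylene end with two hydrogens, and single-bonded to O8, which bears the formal negative charge. In the alkyne `C1CC1[C:7]#[CH:5]`, the cyclopropyl group sits on C7, while C5 bears a hydrogen. The nitrone offers C6 and O8 as its reacting ends, and the alkyne offers C7 and C5. Two pairings are possible, and each closes a five-membered ring of N1, C6, O8 and the two alkyne carbons. On the path named substituted carbon at carbon, C6-C7 and O8-C5 form, as drawn in `CC(C)(C)[N+:1](=[CH2:6])[O-:8].C1CC1[C:7]#[CH:5]>>CC(C)(C)[N:1]1[CH2:6][C:7](C2CC2)=[CH:5][O:8]1`, and the product is `CC(C)(C)[N:1]1[CH2:6][C:7](C2CC2)=[CH:5][O:8]1`. On the path named substituted carbon at oxygen, C6-C5 and O8-C7 form, as drawn in `CC(C)(C)[N+:1](=[CH2:6])[O-:8].C1CC1[C:7]#[CH:5]>>CC(C)(C)[N:1]1[CH2:6][CH:5]=[C:7](C2CC2)[O:8]1`, and the product is `CC(C)(C)[N:1]1[CH2:6][CH:5]=[C:7](C2CC2)[O:8]1`. C6-N1 drops to a single bond on both paths, and the triple bond of the alkyne ends as a ring double bond.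

From the structures one would expect the main orbital interaction to pair the filled orbital of the nitrone with the empty orbital of the alkyne. The forecaster reasoned that the filled orbital would have its larger lobe on the oxygen and that the empty orbital would have its larger lobe on the substituted carbon. That pairing would join O8 to C7 and C6 to C5. The forecaster argued that the cyclopropyl group should stabilize positive character developing at C7 when the oxygen attacks there. The forecaster judged that a cyclopropyl group beside the bare oxygen would cost less than one beside the methylene carbon. The other pairing would bond the nucleophilic oxygen to the less electrophilic terminal carbon. The forecaster expected that the substituted carbon at oxygen path would have the lower barrier, and that the other path would lie above it by a definite gap.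

Energies are given in electronic energy at ωB97M-V/def2-TZVP//B3LYP-D3(BJ)/def2-SVP in the gas phase and a barrier is counted from the separated molecules, unless something else is named. The blind forecast that the substituted carbon at oxygen path would have the lower barrier holds: the barrier in electronic energy above the separated molecules at ωB97M-V/def2-TZVP//B3LYP-D3(BJ)/def2-SVP in the gas phase on the substituted carbon at carbon path, 15.1 kcal/mol, is higher than that on the substituted carbon at oxygen path, 12.8 kcal/mol. On the size of the gap, the blind forecast of 2.5 kcal/mol for the gap by which the substituted carbon at oxygen path would lie below the other, both barriers taken in electronic energy above the separated molecules at ωB97M-V/def2-TZVP//B3LYP-D3(BJ)/def2-SVP in the gas phase, came out 0.2 kcal/mol too large, which counts as a hit.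

Each path passes through a transition state in which the reacting atoms form a ring of five atoms. Taking the paths in turn, the calculation has C6-C7 at 2.17 Å and O8-C5 at 2.09 Å at the transition state of the substituted carbon at carbon path. The optimised structure on the other route has C6-C5 at 2.14 Å and O8-C7 at 2.18 Å at the transition state of the substituted carbon at oxygen path. Between the two routes, the substituted carbon at oxygen path is favoured over the substituted carbon at carbon path, of the paths computed, and the barrier in electronic energy above the separated molecules at ωB97M-V/def2-TZVP//B3LYP-D3(BJ)/def2-SVP in the gas phase of the substituted carbon at carbon path lies 2.3 kcal/mol above that of the substituted carbon at oxygen path.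

The next question concerns the two saddle points themselves. The bond orders are of Wiberg's kind, in the IAO basis, at B3LYP-D3(BJ)/def2-SVP. The transition state is early in both paths. For the progress of the forming bonds, the mean share of their change in bond order that the two forming bonds have made at the transition state of the substituted carbon at oxygen path, 32%, and that at the transition state of the substituted carbon at carbon path, 32%, are about the same. In the balance between those two bonds, the synchronicity at the transition state of the substituted carbon at oxygen path, 0.85, is smaller than that at the transition state of the substituted carbon at carbon path, 0.92.

Turning to the two products, the reaction energy in electronic energy between the separate, relaxed molecules of the two sides at ωB97M-V/def2-TZVP//B3LYP-D3(BJ)/def2-SVP in the gas phase on the substituted carbon at carbon path, -48.0 kcal/mol, is higher than that on the substituted carbon at oxygen path, -50.6 kcal/mol. One further pair of barriers remains: the barrier in electronic energy above the separated molecules at B3LYP-D3(BJ)/def2-SVP in the gas phase on the substituted carbon at oxygen path, 7.9 kcal/mol, is lower than that on the substituted carbon at carbon path, 10.4 kcal/mol.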